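In `O=S(=O)(Nc1c[c:3]([c:8]([cH:4]c1)-[c:7]1[n:6]([CH3:2])c(c[cH:1]1)C#N)C(F)(F)F)CC`, molecule A, a benzene ring and a pyrrole ring are joined by the single bond C7-C8, and in `C(C(O)=O)CN(C)Cc1ccc(cc1F)-c1noc(-c2c[c:10]([c:11](-[c:15]3[c:13](ccc[cH:14]3)[CH3:9])[cH:12]c2)C(F)(F)[F:18])n1`, molecule B, a pair of benzene rings are joined by the single bond C15-C11. In each the step is the passage of two joined aromatic rings through one plane. At the moving part both drawings hold a benzene ring with a trifluoromethyl group beside the bond between the rings. They part at the partner ring, which in molecule A is the pyrrole, its ring nitrogen N6 bonded directly to C7, and in molecule B a benzene ring that carries its methyl group on the ring carbon C13. The source of the structures and energies is the neural network potential OrbMol v2. The account takes molecule A first, beginning with the atoms that flank the moving bond. Next to the axis of molecule A, C3 bears a trifluoromethyl group, C4 bears a hydrogen, N6 bears a methyl group and C1 bears a hydrogen. At the top of the barrier N6 of molecule A faces C4 and C1 faces C3. In the starting form the twist of one ring against the other of molecule A is about 85°, at the top of the barrier 0°, in the final form about 80°. On the edge where N6 of molecule A faces C4, the closest contact at the top of the barrier is H2···H4 at 1.95 Å. Molecule B repeats the pattern, with the carbon C13 standing in the place of N6. Of the four atoms beside the axis of molecule B, C14 bears a hydrogen, C13 bears a methyl group, C12 bears a hydrogen and C10 bears a trifluoromethyl group. In the flat form of molecule B C13 lines up with C12, and C14 with C10. The twist about C15-C11 of molecule B goes from about 80° in the starting form to 2° at the top of the barrier and to about 85° in the final form. The torsion C13-C15-C11-C10 of molecule B measures -177° at the top of the barrier. Where C13 of molecule B passes C12, H9···H12 closes to 1.86 Å at the top of the barrier. Where C14 of molecule B passes C10, H14···F18 closes to 2.02 Å at the top of the barrier. At the top of the barrier C15-C11 of molecule B comes to 1.52 Å; it is 1.49 Å in the starting form and 1.49 Å in the final form. The angle C15-C11-C10 of molecule B reads 128° at the top of the barrier, against 123° in the starting form and 123° in the final form. The potential imitates ωB97M-V in def2-TZVPD. The energies along both paths come from that same calculation. Barriers count from the first minimum, in gas-phase electronic energy. The paths give a barrier of 12.4 kcal/mol for molecule A and a 21.8 kcal/mol barrier for molecule B. One starting conformer of each molecule was followed. End minus start of molecule A comes to 0.2 kcal/mol, and the two count as level. The end of molecule B lies at 0.0 kcal/mol against the start, which counts as level. A single saddle point was computed in each molecule, and others may exist. Set side by side, the pair of barriers can now be read against each other. Molecule B has the higher barrier, 9.4 kcal/mol above that of molecule A. The drawings also part away from the moving bond. Molecule A carries an ethylsulfonylamino group on its benzene ring and a cyano group on the pyrrole carbon bonded to N6. In molecule B the ring that holds C10 carries an oxadiazole ring, which leads to a fluorinated benzene ring and, through a methylene group, to a tertiary amine bearing a methyl group and a propanoic acid chain. The molecules differ in more than the groups beside the axis.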